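`COC(=O)[C:9](C#N)=[N+:3]=[N-:2].CC[C:8](C)=[S:1]`

C9 of `COC(=O)[C:9](C#N)=[N+:3]=[N-:2]` carries a methyl ester group and a cyano group, and the diazo nitrogens N3 and N2 stand in a row on it. C8 of `CC[C:8](C)=[S:1]` carries a methyl group and an ethyl group, and S1 is double-bonded to it. The product as drawn is `CC[C@:8]1(C)[N:2]=[N:3][C@@:9](C#N)(C(=O)OC)[S:1]1`. As drawn, from left to right, this step is a 1,3-dipolar cycloaddition of a diazo compound to a thiocarbonyl group. Reading the labels across the arrow, two bonds form: C9-S1 joins the diazo carbon to the sulfur, and N2-C8 joins the end nitrogen to the thiocarbonyl carbon. C9-N3 drops to a single bond, and S1-C8 drops to a single bond. The two molecules simply join into one product, with no by-product. The formal plus charge on N3 and the formal minus charge on N2 are gone in the drawn product, which carries no formal charges. C8 ends up bearing the methyl group, the ethyl group, S1 and N2. C9 ends up bearing the cyano group, the ester group, S1 and N3. The drawing gives each of these two carbons a defined configuration. Barriers are heights above the separated molecules; the geometries are those optimised in the gas phase, and a solvent model enters by single-point energies on them; the barriers told here are electronic energies, all at B3LYP-D3(BJ)/def2-SVP. For this step a barrier of 11.4 kcal/mol in a conductor-like polarizable continuum model of acetonitrile stands beside one of 10.8 kcal/mol in the SMD (solvation model based on density) continuum model of acetonitrile; the shift with the change of model is -0.6 kcal/mol. Among the steps counted for the class, 48 in all, the shift of the barrier has -0.6 kcal/mol as its median and -0.9 kcal/mol to -0.1 kcal/mol as the span of eight in ten; this step is one of the counted; it lies within that span. Should a further step of the class come up, the barrier in the conductor-like model of acetonitrile less 0.6 kcal/mol serves as the estimate of the one in the SMD model of acetonitrile, plus or minus 0.5 kcal/mol (so far does the span reach from its median); that margin is on the change of model alone; with 0.5 kcal/mol of margin on 0.6 kcal/mol, eight cases of ten share the sign of the shift, while its size runs from -0.9 kcal/mol to -0.1 kcal/mol. For the step at hand, 11.4 kcal/mol less 0.6 kcal/mol gives 10.8 kcal/mol, the very value computed in the SMD model of acetonitrile, to the tenth; had nothing been taken off, 0.6 kcal/mol would lie between the two.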